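Read the groups around the reacting atoms off the drawing: `C[C:1]#[N+:4][CH-:9]/[CH:2]=[C:3](/C1OCCO1)[CH3:6]>>C/[CH:1]=[N:4]/[CH:9]=[CH:2]\[C:3](C1OCCO1)=[CH2:6]`. As drawn, from left to right, this step is a [1,6] shift of hydrogen from a methyl group, cis to the dipole on the far carbon of the vinyl group, to the nitrile carbon of a C-vinyl nitrile ylide, giving a 2-azatriene. In the reactant, C1 carries a methyl group and is joined to N4 by a triple bond. N4 bears the formal positive charge. Its other neighbour is C9, which carries one hydrogen and the formal negative charge. C9 is bonded to C2, and C2 is joined to C3 by a double bond. C3 carries two groups: the methyl group made up of C6 and its hydrogens, H6 among them, and a five-membered ring of three carbons and two oxygens, attached through the carbon between the oxygens. The H6-C6 bond breaks and the H6-C1 bond forms. C1 then carries one hydrogen and is joined to N4 by a double bond. The C6-C3 bond rises to a double bond, which makes C6 a methylene end. The C3-C2 bond drops to a single bond, and the C2-C9 bond rises to a double bond. The product carries no formal charges. The barriers told here are electronic energies, all at B3LYP-D3(BJ)/def2-SVP; a barrier is counted from the reactant at its lowest located minimum; nothing was optimised in a solvent model: the gas-phase geometries are kept, and the energy in such a model is computed on them as they are. This step's barrier is 13.5 kcal/mol in the gas phase and 13.9 kcal/mol in a conductor-like polarizable continuum model of acetonitrile: a change of +0.4 kcal/mol. Across the 166 steps counted in this class, the barrier shifts by a median of +1.2 kcal/mol, in eight of ten steps by +0.8 kcal/mol to +1.5 kcal/mol; this step does not belong to those counted and lies below that span. When a further step of the class is taken up, the estimate of the barrier in the conductor-like model of acetonitrile is the value in the gas phase plus 1.2 kcal/mol, in most cases within 0.4 kcal/mol, the farthest that the span runs from its median; that margin is on the change of medium alone. On the present step 13.5 kcal/mol plus 1.2 kcal/mol comes out at 14.7 kcal/mol, while the conductor-like model of acetonitrile gives 13.9 kcal/mol, so that 0.8 kcal/mol lies between the two, outside the margin; with nothing added the gap would be 0.4 kcal/mol: on this step the rule does worse than leaving the barrier as it is.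

How often such an estimate holds was counted on some computed cases of the class; for further cases it may hold less often.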